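Which bonds between the labelled atoms are new, and which are gone, in `Fc1cccc(/[N:8]=[CH:5]/[CH:9]=[N+:4]=[N-:7])c1>>Fc1cccc(-[n:8]2[n:7][n:4][cH:9][cH:5]2)c1`?

The step drawn here, read from left to right, is a ring closure of an alpha-diazoimine to a 1,2,3-triazole.

N8 carries a fluorophenyl group, with the fluorine meta to N8, and in the reactant it is the imine nitrogen, joined by a double bond to C5. C5 and C9 each bear one hydrogen, and a single bond links them. C9 is the diazo carbon, and the diazo group runs from C9 through N4 to N7, with a formal positive charge on N4 and a formal negative charge on N7. The reactant is one open-chain molecule, with N8 and N7 as the two ends of a chain of five atoms. The product is also one molecule: a five-membered ring of three adjacent nitrogens and two carbons, drawn with no formal charges. The new bond is N8-N7, and it closes the ring. No bond breaks in the drawing. With the ring written in localised double bonds, N8-C5 drops to a single bond and C5-C9 rises to a double bond. In the same drawing, the carbon-nitrogen double bond of the diazo group drops to a single bond, and the formal charges on N4 and N7 are gone.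

Both reaction energies are differences between the reactant and the product, each at its lowest located minimum, product side less reactant side; geometries, harmonic frequencies and energies are all computed at B3LYP-D3(BJ)/def2-SVP in the gas phase; the class is one in which one molecule becomes another; each species counts as an ideal gas at 1 atm, 298.15 K. The correction of this step is +3.4 kcal/mol: its reaction energy is -17.5 kcal/mol in electronic energy and -14.1 kcal/mol in free energy. +2.0 kcal/mol is the entropy term by itself: with the count of molecules unchanged, translation carries over and rotation nearly so; the remaining +1.4 kcal/mol of the correction comes from zero-point energy and thermal enthalpy. Across all classes, over 14,077 computed steps in which one molecule becomes another (none larger than 26 non-hydrogen atoms), the median of the corrections is 0.0 kcal/mol and four in five fall between -1.7 kcal/mol and +2.8 kcal/mol; without a class to go by, the estimate is the electronic reaction energy itself, give or take 2.8 kcal/mol. Among 92 counted steps of this class the median correction is +3.1 kcal/mol; +2.3 kcal/mol to +3.7 kcal/mol holds four in five; this step's own correction lies inside that range. The class's rule gives a further step's reaction energy in free energy as its electronic reaction energy plus 3.1 kcal/mol, give or take 0.8 kcal/mol (how far that range reaches from its median); neither margin says how accurate a reaction energy is at this level: each measures the spread of the correction. On this step the coarser rule adds nothing: -17.5 kcal/mol against -14.1 kcal/mol computed, 3.4 kcal/mol apart, outside the coarser rule's margin of 2.8 kcal/mol. The class's rule, worked likewise: -17.5 kcal/mol plus 3.1 kcal/mol gives -14.4 kcal/mol, 0.3 kcal/mol from the computed -14.1 kcal/mol, inside the class's margin of 0.8 kcal/mol; here the class's rule comes nearer.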